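Five atoms make up the ring in which the bonds change, and the drawn reaction names them: `CC[N-:7]/[N+:8](C)=[N:5]/C.C1C[CH:4]=[CH:3]O1>>CC[N:7]1[N:8](C)[N:5](C)[C@H:3]2OCC[C@@H:4]12`. N7, N8 and N5 lie in the open chain, and C3 and C4 are the two alkene carbons, with the ring oxygen on C3. N7 carries the formal negative charge and N8 the formal positive one; in the product both are neutral. Two bonds form, N5-C3 and N7-C4. C3-C4 drops to a single bond, and so does N5-N8. The step drawn here, read from left to right, is a 1,3-dipolar cycloaddition of an azimine to an alkene.

Before anyone quotes a height for this step, what has to be known? Which kind of energy is meant, counted from which zero, at which level and in which medium? Unless the sentence names something else, read every energy as electronic energy at ωB97M-V/def2-TZVP on geometries from B3LYP-D3(BJ)/def2-SVP in the gas phase and every barrier as measured from the separated molecules. On that convention, the saddle point has a 23.9 kcal/mol barrier above the separated molecules, in electronic energy at ωB97M-V/def2-TZVP//B3LYP-D3(BJ)/def2-SVP in the gas phase.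

Is a bare electronic energy enough? Adding the vibrations' ground-state term, the calculation arrives at a 25.0 kcal/mol barrier above the separated molecules, in electronic energy with zero-point energy at ωB97M-V/def2-TZVP//B3LYP-D3(BJ)/def2-SVP in the gas phase. The next kind of energy brings a 24.3 kcal/mol barrier above the separated molecules, in enthalpy at ωB97M-V/def2-TZVP//B3LYP-D3(BJ)/def2-SVP in the gas phase. What happens once the measure is free energy? The same saddle point then carries a 38.7 kcal/mol barrier above the separated molecules, in free energy (harmonic, 1 atm) at ωB97M-V/def2-TZVP//B3LYP-D3(BJ)/def2-SVP in the gas phase.

How are the soft vibrations handled? The treatment of low modes after Grimme gives each vibration an entropy between that of a harmonic oscillator and that of a free rotor, nearer the rotor the softer the vibration, and it leaves zero-point energy and enthalpy harmonic. That treatment yields a 38.9 kcal/mol barrier above the separated molecules, in free energy (low modes after Grimme, 1 atm) at ωB97M-V/def2-TZVP//B3LYP-D3(BJ)/def2-SVP in the gas phase.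

Which standard state is meant also has to be asked. The harmonic treatment yields a 36.8 kcal/mol barrier above the separated molecules, in free energy (harmonic, 1 M) at ωB97M-V/def2-TZVP//B3LYP-D3(BJ)/def2-SVP in the gas phase. The low-mode treatment yields a 37.0 kcal/mol barrier above the separated molecules, in free energy (low modes after Grimme, 1 M) at ωB97M-V/def2-TZVP//B3LYP-D3(BJ)/def2-SVP in the gas phase.

What of the method itself, with the geometries left as they are? One set of structures, the saddle point and the minima on both sides as optimised at B3LYP-D3(BJ)/def2-SVP, gives a barrier in electronic energy above the separated molecules in the gas phase of 18.4 kcal/mol at B3LYP-D3(BJ)/def2-SVP, 22.8 kcal/mol at B3LYP-D3(BJ)/def2-TZVP, 21.5 kcal/mol at ωB97X-D/def2-SVP and 23.9 kcal/mol at ωB97M-V/def2-TZVP. Step by step against the level of the geometries, from B3LYP-D3(BJ)/def2-SVP to B3LYP-D3(BJ)/def2-TZVP//B3LYP-D3(BJ)/def2-SVP the barrier, counted from the separated molecules, rises by 4.4 kcal/mol; both barriers are in electronic energy in the gas phase. Likewise, from B3LYP-D3(BJ)/def2-SVP to ωB97X-D/def2-SVP//B3LYP-D3(BJ)/def2-SVP the barrier, counted from the separated molecules, rises by 3.1 kcal/mol; both barriers are in electronic energy in the gas phase.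

Last comes the medium, with two solvents and two continuum models for each. For the first solvent, at B3LYP-D3(BJ)/def2-SVP, in electronic energy, a conductor-like polarizable continuum model of acetonitrile in place of the gas phase moves the barrier, counted from the separated molecules, by 0.8 kcal/mol: the two values count as about the same. With its second model, at B3LYP-D3(BJ)/def2-SVP, in electronic energy, the SMD (solvation model based on density) continuum model of acetonitrile in place of the gas phase moves the barrier, counted from the separated molecules, by 0.7 kcal/mol: the two values count as about the same. For the other solvent, at B3LYP-D3(BJ)/def2-SVP, in electronic energy, a conductor-like polarizable continuum model of toluene in place of the gas phase moves the barrier, counted from the separated molecules, by 0.6 kcal/mol: the two values count as about the same. With its second model, at B3LYP-D3(BJ)/def2-SVP, in electronic energy, the SMD (solvation model based on density) continuum model of toluene in place of the gas phase moves the barrier, counted from the separated molecules, by 0.6 kcal/mol: the two values count as about the same.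

Where does the step lead? The path shows a reaction energy of -31.7 kcal/mol between the minima at the two ends of the path, in electronic energy at B3LYP-D3(BJ)/def2-SVP in the gas phase. It also shows a reaction energy of -38.0 kcal/mol between the minima at the two ends of the path, in electronic energy at ωB97M-V/def2-TZVP//B3LYP-D3(BJ)/def2-SVP in the gas phase. The path computed for this step runs through the exo saddle point.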